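`N#CC/[CH:6]=[CH:5]/[CH2:9][B:8](Cl)Cl>>N#CC[C@H:6]([CH:5]=[CH2:9])[B:8](Cl)Cl`

`CC(=O)c1ccc(/[CH:6]=[CH:5]/[CH2:9][B:8](Cl)Cl)cc1>>CC(=O)c1ccc([C@H:6]([CH:5]=[CH2:9])[B:8](Cl)Cl)cc1`

The two reactions drawn here belong to one class: read from left to right, each is a 1,3-borotropic shift of an allylboron compound.

What stays the same in the cyanomethyl member and the 4-acetylphenyl member is the working end of the molecule. A boron atom, B8, carrying two chlorines, sits on the methylene carbon C9; C9 is joined to C5, and C5 is double-bonded to C6, with the double bond drawn trans. The change at the reacting atoms is also shared: the new bond B8-C6 forms and B8-C9 breaks, so the boron ends up at the other end of the three-carbon unit. C9-C5 rises to a double bond and C5-C6 drops to a single bond.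

The one thing that differs is the group on C6. C6 gains a bond in this reaction, so the changed group sits directly on a reacting atom, the very carbon that takes up the boron. In the cyanomethyl member that group is a methylene carrying a cyano group. In the 4-acetylphenyl member it is a benzene ring joined to C6 through one ring carbon, with an acetyl group on the ring carbon opposite.

Each product ends in a vinyl unit, with C5 double-bonded to C9 and C9 now a plain terminal methylene. C6 carries four different groups: a hydrogen, the boron with its two chlorines, the vinyl unit and the changed group. Each product is drawn as a single stereoisomer.

The zero of both barriers is the reactant at its lowest located minimum; at 1.0 kcal/mol or less a gap counts as too close to call; the numbers compared are electronic energies in the gas phase; each structure is the one optimised at B3LYP-D3(BJ)/def2-SVP, whatever the level of its energy.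

At B3LYP/def2-SVP the barrier is 27.1 kcal/mol for the cyanomethyl member and 28.6 kcal/mol for the 4-acetylphenyl member: the cyanomethyl member has the lower barrier, by 1.5 kcal/mol.

For the cyanomethyl member the barrier at B3LYP-D3(BJ)/def2-SVP is 24.7 kcal/mol, for the 4-acetylphenyl member it is 26.1 kcal/mol: the cyanomethyl member has the lower barrier, by 1.4 kcal/mol.

With the change of level the cyanomethyl member's barrier moves by -2.4 kcal/mol and the 4-acetylphenyl member's by -2.5 kcal/mol; the 4-acetylphenyl member's barrier less the cyanomethyl member's makes a gap of +1.5 kcal/mol before the change and of +1.4 kcal/mol after, a move of 0.1 kcal/mol.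

Across 130 counted pairs of 95 reactions in this class, a single barrier moves by a median of 2.5 kcal/mol, the gap of a pair by a median of 0.6 kcal/mol, signs left aside; eight of ten gaps stay within 1.1 kcal/mol; among the 90 pairs with a called gap at B3LYP/def2-SVP the order is the same at B3LYP-D3(BJ)/def2-SVP for 83, the other way round for none and too close to call for 7; the count takes in this pair too.

For a further pair of this class, the gap at B3LYP/def2-SVP carries over to B3LYP-D3(BJ)/def2-SVP as it is, within 1.1 kcal/mol in eight cases of ten; against a gap's 0.6 kcal/mol, a barrier's own median move is 2.5 kcal/mol: twice as much or more; what is counted is what the change of level does to a pair's gap, not the error of either level.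

The gap of this pair moves by 0.1 kcal/mol, which lies within the 1.1 kcal/mol that covers eight cases of ten; and the order stands: the lower barrier is the cyanomethyl member's at B3LYP/def2-SVP and at B3LYP-D3(BJ)/def2-SVP.

How often such an estimate holds was counted on some computed cases of the class; for further cases it may hold less often.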